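The 4-bromophenyl member is `Brc1ccc([CH2:7][OH:6])cc1.C/[CH:4]=[N:5]/C>>Brc1ccc([CH:7]=[O:6])cc1.C[CH2:4][NH:5]C`, and the difluoromethyl member is `FC(F)[CH2:7][OH:6].C/[CH:4]=[N:5]/C>>FC(F)[CH:7]=[O:6].C[CH2:4][NH:5]C`. Taken from left to right as drawn, each of the two reactions is an uncatalysed transfer of two hydrogens from an alcohol to an imine.

The single change between the two structures is one group: where the 4-bromophenyl member carries a 4-bromophenyl group, the difluoromethyl member carries a difluoromethyl group. The left-hand side of the 4-bromophenyl member holds the alcohol `[OH:6][CH2:7]c1ccc(Br)cc1` and the imine `C/[CH:4]=[N:5]/C`; its right-hand side holds the aldehyde `[O:6]=[CH:7]c1ccc(Br)cc1` and the amine `C[CH2:4][NH:5]C`. The difluoromethyl member has the alcohol `[OH:6][CH2:7]C(F)F` on the left-hand side and the aldehyde `[O:6]=[CH:7]C(F)F` on the right-hand side, each beside the same imine and amine respectively. In both reactions the right-hand side has two bonds that the left-hand side lacks: H7-C4 and H6-N5 form, on the carbon and the nitrogen of the imine. Two are gone: H7-C7 and O6-H6 break. C7-O6 rises to a double bond, and C4-N5 drops to a single bond. The changed group sits on C7 on both sides, directly on an atom whose bonds change and one bond from O6. Its attached atom is a ring carbon in the 4-bromophenyl member, with the bromine further off at the opposite ring position, and the carbon bearing both fluorines in the difluoromethyl member. C4 and N5 lie in the other molecule of each side, apart from the group.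

Lower means more negative or less positive, and a lower member is named only where the two differ by more than 1.0 kcal/mol; what is compared throughout is the reaction energy at B3LYP-D3(BJ)/def2-SVP in the gas phase; right-hand side less left-hand side, taken between the separate, relaxed molecules of the two sides: that is either member's reaction energy; the four numbers rest on the structures optimised at B3LYP-D3(BJ)/def2-SVP, on which the harmonic frequencies are computed at the same level; zero-point correction means adding, for each molecule, the energy that its harmonic vibrations keep at absolute zero. The reaction energies in electronic energy are -8.6 kcal/mol (the 4-bromophenyl member) and 4.0 kcal/mol (the difluoromethyl member); the 4-bromophenyl member's reaction energy is the lower of the two, by 12.6 kcal/mol. In the zero-point-corrected energy the reaction energy of the 4-bromophenyl member is -7.9 kcal/mol and that of the difluoromethyl member 4.1 kcal/mol, so that the 4-bromophenyl member lies 12.0 kcal/mol lower. Subtracting the 4-bromophenyl member's reaction energy from the difluoromethyl member's gives the energy of a formal exchange: the difluoromethyl member's reaction forwards, the 4-bromophenyl member's backwards. On going from electronic energy to the zero-point-corrected energy the reaction energy of the 4-bromophenyl member shifts by +0.7 kcal/mol, the one of the difluoromethyl member by +0.1 kcal/mol; the difference between the two changes by 0.6 kcal/mol, from +12.6 kcal/mol to +12.0 kcal/mol. From 126 reactions of this class 136 pairs were formed and counted: the median shift of a reaction energy is 0.3 kcal/mol in size, the median change of a difference 0.2 kcal/mol; eight in ten differences change by 0.3 kcal/mol or less; for the 93 pairs that can be ranked in electronic energy, the ranking in the zero-point-corrected energy is the same in 92, reversed in none and too close to call in 1; the pairs counted for the class include this pair. If a further pair from the class is to be judged, take the difference in the zero-point-corrected energy to be its value in electronic energy: within 0.3 kcal/mol of that value eight times out of ten; of the 93 ranked pairs the ranking survives in 92; single reaction energies are shifted more, but less than twice as much: 0.3 kcal/mol against 0.2 kcal/mol in the median; the 0.3 kcal/mol reflects how the differences scatter, not how accurate the harmonic treatment is. Carried over unchanged, this pair's difference would be off by 0.6 kcal/mol, outside the 0.3 kcal/mol allowed; and the 4-bromophenyl member keeps the lower reaction energy from electronic energy to the zero-point-corrected energy.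

How often such an estimate holds was counted on some computed cases of the class; for further cases it may hold less often.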